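In `C[S@@:2]([CH2:7][C:9](F)=[CH2:5])=[O:6]>>C[S:2][O:6][CH2:5][C:9](F)=[CH2:7]`, C5-O6 forms and C7-S2 breaks. As drawn, from left to right, this step is a [2,3]-sigmatropic rearrangement of an allylic sulfoxide or selenoxide (the Mislow-Evans type).

What are you looking at on the left? Start at the sulfur. As drawn, S2 carries three groups: a methyl group, the oxygen O6 by a double bond, and the methylene carbon C7. The drawing also fixes the configuration at S2. From C7 the chain runs to C9, and C9 is joined by a double bond to the terminal methylene carbon C5. So you have a three-carbon allyl unit, C7, C9 and C5, hanging from sulfur by one end. What sits on it? A fluorine atom stands on C9, the middle carbon of that unit. C5 and C7 each carry two hydrogens, and neither bears any other substituent.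

Now count the changes. C5-O6 forms, joining the terminal alkene carbon to the sulfoxide oxygen. C7-S2 breaks, and the allyl unit is lost from sulfur at that end. Three further bonds change their order in the same step. C9-C7 rises to a double bond. C5-C9 drops to a single bond. S2-O6 drops to a single bond. Which atoms take part at the saddle point? There S2, O6, C5, C9 and C7 form a ring of five atoms.

And what is new on the right? O6 now bridges S2 and C5, S2 carries just the methyl group and O6, with no configuration drawn, and C7 is the new terminal methylene carbon of the alkene, with the fluorine on C9 beside it.

Electronic energies in the gas phase, barriers from the reactant at its lowest located minimum; both levels on geometries from B3LYP-D3(BJ)/def2-SVP. From B3LYP-D3(BJ)/def2-SVP to ωB97M-V/def2-TZVP this step's barrier goes from 14.4 kcal/mol to 28.5 kcal/mol: by +14.1 kcal/mol. In its class, 99 steps computed alike, the same change comes to +12.1 kcal/mol in the median and to between +7.3 kcal/mol and +13.6 kcal/mol in eight of ten: this step lies over the upper end of that span. What to allow for on a next step of this class computed alike: 4.8 kcal/mol around the barrier at B3LYP-D3(BJ)/def2-SVP with the class's median added, as in eight of ten or more of these steps. For this step the sum is 26.5 kcal/mol and the barrier at ωB97M-V/def2-TZVP 28.5 kcal/mol: 2.0 kcal/mol apart, within the allowance; the allowance is the longer of the span's two sides, so a step beyond the span's nearer end can still lie within the allowance; taken as it is, the barrier at B3LYP-D3(BJ)/def2-SVP misses that at ωB97M-V/def2-TZVP by 14.1 kcal/mol; this step is one of the 99 steps counted.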